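Notes to self on what "the barrier" means for one cycloaddition. Start from the drawings. The diene `[CH2:4]=[CH:7][CH:1]=[CH2:2]` carries only hydrogens, with methylene ends at C4 and C2. The other partner `[CH2:9]=[CH:8]C(=O)N(C)C` has the dimethylamide group on C8, while C9 is a bare methylene end. C4-C9 forms and C2-C8 forms, C7-C1 rises to a double bond, C4-C7, C1-C2 and C8-C9 drop to single bonds, and the product `CN(C)C(=O)[C@@H:8]1[CH2:2][CH:1]=[CH:7][CH2:4][CH2:9]1` keeps the amide group on C8. The reacting atoms form a ring of six atoms at the saddle point, and the arrangement treated is exo, with the amide carbonyl group s-cis to the reacting C8-C9 double bond.

Before any number, the forecast. The forecaster reasoned that the amide group pulls on the alkene only weakly, because the nitrogen lone pair feeds into the carbonyl group. The barrier was therefore expected to lie below that of a plain alkene but above that of partners with a stronger pull. For the reaction energy the forecaster argued that trading two pi bonds for two sigma bonds should release a lot of energy, and it reasoned that losing the conjugation between alkene and carbonyl group would take a bit of that away.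

Convention now: what follows is electronic energy at ωB97M-V/def2-TZVP on geometries from B3LYP-D3(BJ)/def2-SVP in the gas phase wherever nothing else is named, with each barrier counted from the separated molecules. The saddle point then sits at a 16.4 kcal/mol barrier in electronic energy above the separated molecules at ωB97M-V/def2-TZVP//B3LYP-D3(BJ)/def2-SVP in the gas phase. On the height of the climb, the blind forecast of 18.5 kcal/mol for the barrier in electronic energy above the separated molecules at ωB97M-V/def2-TZVP//B3LYP-D3(BJ)/def2-SVP in the gas phase lies 2.1 kcal/mol over the calculated value. The overall change comes out as a -47.3 kcal/mol reaction energy in electronic energy between the separate, relaxed molecules of the two sides at ωB97M-V/def2-TZVP//B3LYP-D3(BJ)/def2-SVP in the gas phase. The blind forecast of -40.0 kcal/mol for the reaction energy in electronic energy between the separate, relaxed molecules of the two sides at ωB97M-V/def2-TZVP//B3LYP-D3(BJ)/def2-SVP in the gas phase lies 7.3 kcal/mol over the calculated value.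

Next, the kind of energy, same saddle point throughout. With vibrations at their zero level included I get an 18.7 kcal/mol barrier in electronic energy with zero-point energy above the separated molecules at ωB97M-V/def2-TZVP//B3LYP-D3(BJ)/def2-SVP in the gas phase. The thermal step on from there leads to a 17.6 kcal/mol barrier in enthalpy above the separated molecules at ωB97M-V/def2-TZVP//B3LYP-D3(BJ)/def2-SVP in the gas phase. The free-energy version is a 31.8 kcal/mol barrier in free energy (harmonic, 1 atm) above the separated molecules at ωB97M-V/def2-TZVP//B3LYP-D3(BJ)/def2-SVP in the gas phase. Treating the soft vibrations differently yields a 32.0 kcal/mol barrier in free energy (low modes after Grimme, 1 atm) above the separated molecules at ωB97M-V/def2-TZVP//B3LYP-D3(BJ)/def2-SVP in the gas phase. The standard state of a free energy for dissolved species is a fixed reference concentration of one mole per litre in place of a reference pressure. Quoted that way, the harmonic value is a 29.9 kcal/mol barrier in free energy (harmonic, 1 M) above the separated molecules at ωB97M-V/def2-TZVP//B3LYP-D3(BJ)/def2-SVP in the gas phase.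

Finally the starting point of the count. The two partners can form a complex ahead of the saddle point, and counting from it the calculation finds an 18.9 kcal/mol barrier in electronic energy above the complex of the two partners at ωB97M-V/def2-TZVP//B3LYP-D3(BJ)/def2-SVP in the gas phase. In free energy the same zero brings a 22.9 kcal/mol barrier in free energy (harmonic, 1 atm) above the complex of the two partners at ωB97M-V/def2-TZVP//B3LYP-D3(BJ)/def2-SVP in the gas phase. At the level of the geometries, counted from the complex of the two partners the barrier in electronic energy at B3LYP-D3(BJ)/def2-SVP in the gas phase is 4.0 kcal/mol higher than counted from the separated molecules. One caution: in a basis of this size each partner borrows the other's basis functions once the two are close, which lowers the complex and the transition state by a few kcal/mol against the separated molecules (basis-set superposition).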